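`C[C:7](=[CH:2][CH-:3][N+:5](c1ccc([N+](=O)[O-])cc1)=[CH2:9])[CH3:1]>>C[C:7](/[CH:2]=[CH:3]\[N:5](c1ccc([N+](=O)[O-])cc1)[CH3:9])=[CH2:1]`

`C[C:7](=[CH:2][CH-:3][N+:5](c1c(F)c(F)c(F)c(F)c1F)=[CH2:9])[CH3:1]>>C[C:7](/[CH:2]=[CH:3]\[N:5](c1c(F)c(F)c(F)c(F)c1F)[CH3:9])=[CH2:1]`

One class holds both reactions shown: taken from left to right as drawn, either one is a [1,6] shift of hydrogen from a methyl group, cis to the dipole on the far carbon of the vinyl group, to the methylene end of a vinyl azomethine ylide, giving an N-methyl-1-aminodiene.

In both reactions the same atoms carry the change, under the same labels: H1, C1, C7, C2, C3, N5 and C9. The left-hand side of the 4-nitrophenyl member and of the pentafluorophenyl member is the ylide, with a formal positive charge on N5, a formal negative charge on C3, a double bond from N5 to C9 and a double bond from C7 to C2. C7 bears two methyl groups, and C1 is the carbon of the one holding H1. The right-hand side of each member is the diene, uncharged at N5 and at C3. There, C9 is a methyl group on N5 and C1 is a methylene end on C7. One bond is new: H1-C9 forms. One is gone: H1-C1 breaks. C1-C7 rises to a double bond, C2-C3 rises to a double bond, C7-C2 drops to a single bond, and N5-C9 drops to a single bond.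

The changed group is the one on N5. In the 4-nitrophenyl member it is a phenyl ring with a nitro group on the ring carbon opposite the one bonded to N5. In the pentafluorophenyl member it is a phenyl ring with fluorine on all five remaining ring carbons. On both sides of each reaction the group sits directly on N5, an atom whose bond to C9 changes, and its nearest ring carbon stands two bonds from C9. The ring atoms themselves have no bond that changes.

The same structures, those optimised in the gas phase, are used in both media; one definition serves both members: right-hand side less left-hand side, taken between the reactant and the product, each at its lowest located minimum; the level B3LYP-D3(BJ)/def2-SVP and electronic energy are common to the four reaction energies; two reaction energies within 1.0 kcal/mol of each other are too close to call; otherwise the more negative one is named as the lower.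

In the gas phase, -28.4 kcal/mol is computed as the reaction energy of the 4-nitrophenyl member, -27.4 kcal/mol as that of the pentafluorophenyl member: a difference of 1.0 kcal/mol, too close to call.

The 4-nitrophenyl member's reaction energy in a conductor-like polarizable continuum model of acetonitrile amounts to -29.7 kcal/mol, the pentafluorophenyl member's to -26.9 kcal/mol: a difference of 2.8 kcal/mol, and the 4-nitrophenyl member lies lower.

Subtracting the 4-nitrophenyl member's reaction energy from the pentafluorophenyl member's gives the energy of a formal exchange: the pentafluorophenyl member's reaction forwards, the 4-nitrophenyl member's backwards.

The step from the gas phase to the conductor-like model of acetonitrile changes the reaction energy of the 4-nitrophenyl member by -1.3 kcal/mol and that of the pentafluorophenyl member by +0.5 kcal/mol; the difference between the two changes by 1.8 kcal/mol, from +1.0 kcal/mol to +2.8 kcal/mol.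

In this class, where 58 pairs of 63 reactions are counted, the median shift of a reaction energy is 0.8 kcal/mol in size, the median change of a difference 1.3 kcal/mol; eight in ten differences change by 2.0 kcal/mol or less; 51 pairs can be ranked in the gas phase, and in the conductor-like model of acetonitrile the ranking is unchanged in 51, reversed in none and lost, as too close, in none; this pair is one of the pairs counted for the class.

If a pair is a new one of this class, estimate the difference in the conductor-like model of acetonitrile by the one in the gas phase; eight times out of ten the two lie within 2.0 kcal/mol; in 51 of the 51 ranked pairs the lower member stays the same; for a single reaction energy the median shift, 0.8 kcal/mol, is not above the 1.3 kcal/mol by which a difference changes; the accuracy of the continuum model is not what these counts test.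

Held against that rule, this pair's difference changes by 1.8 kcal/mol, within the rule's 2.0 kcal/mol; the call is too close in the gas phase; in the conductor-like model of acetonitrile the lower reaction energy belongs to the 4-nitrophenyl member.

How often such an estimate holds was counted on some computed cases of the class; for further cases it may hold less often.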